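A: Here is the step: `C[C:6](C)([C:1]#[CH:8])[O:9][S@:2](=O)C(F)F>>C[C:6](C)=[C:1]=[CH:8][S:2](=O)(C(F)F)=[O:9]`. C8-S2 has to form and C6-O9 has to break.

B: What else changes in the drawing?

A: C1-C6 rises to a double bond and O9-S2 rises to a double bond, while C8-C1 is drawn triple on the left and double on the right. At the transition state the reacting atoms form a ring of five atoms.

B: Name the step.

A: The step drawn here, read from left to right, is a [2,3] rearrangement of a propargyl sulfinate to an allenyl sulfone.

B: Then what is open? How high is the saddle point, and does a single figure deserve the name of barrier? How far does that figure move with the kind of energy, and how far with the level?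

A: Start with the plain case. What follows is electronic energy at ωB97M-V/def2-TZVP on geometries from B3LYP-D3(BJ)/def2-SVP in the gas phase, with each barrier counted from the reactant at its lowest located minimum, wherever nothing else is named. The calculation gives a 30.5 kcal/mol barrier above the reactant at its lowest located minimum, in electronic energy at ωB97M-V/def2-TZVP//B3LYP-D3(BJ)/def2-SVP in the gas phase.

B: Add the vibrations, one correction at a time. What comes of the zero-point energy?

A: That correction brings a 29.3 kcal/mol barrier above the reactant at its lowest located minimum, in electronic energy with zero-point energy at ωB97M-V/def2-TZVP//B3LYP-D3(BJ)/def2-SVP in the gas phase.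

B: And enthalpy?

A: Next comes a 29.1 kcal/mol barrier above the reactant at its lowest located minimum, in enthalpy at ωB97M-V/def2-TZVP//B3LYP-D3(BJ)/def2-SVP in the gas phase.

B: Free energy?

A: Here stands a 30.0 kcal/mol barrier above the reactant at its lowest located minimum, in free energy (harmonic, 1 atm) at ωB97M-V/def2-TZVP//B3LYP-D3(BJ)/def2-SVP in the gas phase.

B: What is done to the soft vibrations?

A: Grimme's treatment gives each vibration an entropy between that of a harmonic oscillator and that of a free rotor, closer to the rotor the softer the vibration, while zero-point energy and enthalpy stay harmonic. With it the saddle point stands at a 29.7 kcal/mol barrier above the reactant at its lowest located minimum, in free energy (low modes after Grimme, 1 atm) at ωB97M-V/def2-TZVP//B3LYP-D3(BJ)/def2-SVP in the gas phase.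

B: And the standard state?

A: The harmonic form then gives a 30.0 kcal/mol barrier above the reactant at its lowest located minimum, in free energy (harmonic, 1 M) at ωB97M-V/def2-TZVP//B3LYP-D3(BJ)/def2-SVP in the gas phase. The treatment of soft vibrations gives a 29.7 kcal/mol barrier above the reactant at its lowest located minimum, in free energy (low modes after Grimme, 1 M) at ωB97M-V/def2-TZVP//B3LYP-D3(BJ)/def2-SVP in the gas phase.

B: Now keep the geometries and change the level. What does each give?

A: With the saddle point and the minima on both sides kept as optimised at B3LYP-D3(BJ)/def2-SVP, the barrier in electronic energy above the reactant at its lowest located minimum in the gas phase comes to 29.3 kcal/mol at B3LYP-D3(BJ)/def2-SVP, 36.2 kcal/mol at M06-2X/6-311+G(d,p), 30.2 kcal/mol at PBE0-D3(BJ)/def2-SVP, 35.2 kcal/mol at ωB97X-D/def2-SVP and 30.5 kcal/mol at ωB97M-V/def2-TZVP.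

B: And set against the level that made the geometries?

A: Take the functionals in turn: set against B3LYP-D3(BJ)/def2-SVP, M06-2X/6-311+G(d,p)//B3LYP-D3(BJ)/def2-SVP raises the barrier, counted from the reactant at its lowest located minimum, by 6.9 kcal/mol; both barriers are in electronic energy in the gas phase. Next, set against B3LYP-D3(BJ)/def2-SVP, ωB97X-D/def2-SVP//B3LYP-D3(BJ)/def2-SVP raises the barrier, counted from the reactant at its lowest located minimum, by 5.9 kcal/mol; both barriers are in electronic energy in the gas phase. Then, set against B3LYP-D3(BJ)/def2-SVP, PBE0-D3(BJ)/def2-SVP//B3LYP-D3(BJ)/def2-SVP moves the barrier, counted from the reactant at its lowest located minimum, by 0.9 kcal/mol: the two values count as about the same; both barriers are in electronic energy in the gas phase.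

B: Where does the step lead?

A: The step has a -1.7 kcal/mol reaction energy between the minima at the two ends of the path, in electronic energy at B3LYP-D3(BJ)/def2-SVP in the gas phase. It also has a -12.3 kcal/mol reaction energy between the minima at the two ends of the path, in electronic energy at ωB97M-V/def2-TZVP//B3LYP-D3(BJ)/def2-SVP in the gas phase.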